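`C[C@:3]1(OC(F)(F)F)[CH:5]=[CH:7][CH2:6]1>>C/[C:3](OC(F)(F)F)=[CH:5]\[CH:7]=[CH2:6]`

`CC(C)(C)O[C@:3]1(C)[CH:5]=[CH:7][CH2:6]1>>CC(C)(C)O/[C:3](C)=[CH:5]/[CH:7]=[CH2:6]`

The two reactions shown share their class: either one, taken from left to right as drawn, is an electrocyclic ring opening of a cyclobutene.

In both reactions the left-hand side is a cyclobutene whose four ring atoms run C3, C5, C7, C6 and back to C3, with the ring double bond at C5-C7, a methylene carbon at C6 and a methyl group on C3. The right-hand side of each is an open chain in which these four carbons stand in the order C3, C5, C7, C6, with C6 as a terminal methylene. C3-C6 breaks, and the ring is gone with it. C3-C5 rises to a double bond, and so does C7-C6, while C5-C7 drops to a single bond. The one group changed is the substituent bound through oxygen to C3: a trifluoromethoxy group in the trifluoromethoxy member, a tert-butoxy group in the tert-butoxy member. On both sides of each reaction this group sits directly on an atom whose bonds change. On the left-hand side C3 is the ring carbon that carries the C3-C6 bond; on the right-hand side it is one carbon of the C3-C5 double bond.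

Reaction energies are ranked with their signs, the more negative being the lower, and not ranked at 1.0 kcal/mol or less apart; the four reaction energies are electronic energies, computed for the gas phase; one definition serves both members: right-hand side less left-hand side, taken between the reactant and the product, each at its lowest located minimum; reactants and products keep the structures optimised at B3LYP-D3(BJ)/def2-SVP, at whichever level their energy is computed.

At B3LYP-D3(BJ)/def2-SVP the trifluoromethoxy member shows a reaction energy of -11.5 kcal/mol, the tert-butoxy member one of -17.7 kcal/mol; the difference comes to 6.2 kcal/mol, and the lower value belongs to the tert-butoxy member.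

The trifluoromethoxy member has a reaction energy of -7.5 kcal/mol at ωB97M-V/def2-TZVP, the tert-butoxy member one of -12.8 kcal/mol: a difference of 5.3 kcal/mol, and the tert-butoxy member lies lower.

The difference, the tert-butoxy member's reaction energy less the trifluoromethoxy member's, is itself a reaction energy: that of a formal exchange, the tert-butoxy member's reaction run forwards and the trifluoromethoxy member's run backwards.

The shifts from B3LYP-D3(BJ)/def2-SVP to ωB97M-V/def2-TZVP are +4.0 kcal/mol (the trifluoromethoxy member) and +4.9 kcal/mol (the tert-butoxy member); the difference reads -6.2 kcal/mol at B3LYP-D3(BJ)/def2-SVP and -5.3 kcal/mol at ωB97M-V/def2-TZVP and so changes by 0.9 kcal/mol.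

For 177 counted pairs from 120 reactions of the class, a reaction energy shifts by 3.1 kcal/mol in the median, a difference by 0.7 kcal/mol (sizes only); eight in ten differences change by 1.6 kcal/mol at most; for the 114 pairs that can be ranked at B3LYP-D3(BJ)/def2-SVP, the ranking at ωB97M-V/def2-TZVP is the same in 95, reversed in none and too close to call in 19; this pair was itself counted for the class.

On a further pair from this class, the difference at ωB97M-V/def2-TZVP can be put equal to the one at B3LYP-D3(BJ)/def2-SVP, a rule that is off by 1.6 kcal/mol or less eight times out of ten; in 95 of the 114 ranked pairs the lower member stays the same; one reaction energy alone shifts by 3.1 kcal/mol in the median, at least double the 0.7 kcal/mol of a difference; the accuracy of either level is not what these counts test.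

Carried over unchanged, this pair's difference would be off by 0.9 kcal/mol, within the 1.6 kcal/mol allowed; the tert-butoxy member stays the lower member, at B3LYP-D3(BJ)/def2-SVP and at ωB97M-V/def2-TZVP.

How often such an estimate holds was counted on some computed cases of the class; for further cases it may hold less often.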